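In `CO[C:8]([CH:6]=[CH2:4])=[CH2:7].c1cncc(C[CH:9]=[O:1])c1>>CO[C:8]1=[CH:6][CH2:4][O:1][C@@H:9](Cc2cccnc2)[CH2:7]1`, two bonds have to be made: C7-C9 forms between a methylene end of the diene and the aldehyde carbon, and C4-O1 forms between the other methylene end and the aldehyde oxygen. None of the drawn bonds is cleaved outright; the remaining change is a shift of bond order. C7-C8 drops to a single bond, C6-C4 drops to a single bond and C9-O1 drops to a single bond, while C8-C6 rises to a double bond. C8 keeps its methoxy group, and C9 keeps its hydrogen and the methylene link to the pyridine ring. The new ring runs through C8, C6, C4, O1, C9 and C7. As drawn, from left to right, this step is a hetero-Diels-Alder reaction of a diene with a heterodienophile.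

The geometries come from B3LYP-D3(BJ)/def2-SVP in the gas phase: the saddle point and the minima on both sides were optimised there, and at the saddle point, which is exo, the reacting atoms form a ring of six atoms. Every other level in this text is a single point on those structures. How high does the saddle point stand above the separated molecules at each level? What reaction energy does each level assign? And how far does each barrier lie from the value at the geometry's own level?

Unless the sentence names something else, read every energy as electronic energy at B3LYP-D3(BJ)/def2-SVP in the gas phase and every barrier as measured from the separated molecules. The calculation gives a barrier of 16.1 kcal/mol at B3LYP-D3(BJ)/def2-SVP in the gas phase, in electronic energy, above the separated molecules. The next single point yields a barrier of 19.7 kcal/mol at B3LYP-D3(BJ)/def2-TZVP//B3LYP-D3(BJ)/def2-SVP in the gas phase, in electronic energy, above the separated molecules. Another single point on the same saddle point returns a barrier of 16.4 kcal/mol at PBE0-D3(BJ)/def2-TZVP//B3LYP-D3(BJ)/def2-SVP in the gas phase, in electronic energy, above the separated molecules. A third single point brings a barrier of 18.7 kcal/mol at M06-2X/6-31G(d)//B3LYP-D3(BJ)/def2-SVP in the gas phase, in electronic energy, above the separated molecules. The fourth, on those same structures, supplies a barrier of 18.7 kcal/mol at ωB97X-D/def2-SVP//B3LYP-D3(BJ)/def2-SVP in the gas phase, in electronic energy, above the separated molecules.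

Now the reaction energies, with the levels in the same order. The reactant and product minima give a -29.3 kcal/mol reaction energy at B3LYP-D3(BJ)/def2-SVP in the gas phase, in electronic energy, between the separate, relaxed molecules of the two sides. The first single point on these minima yields a -22.6 kcal/mol reaction energy at B3LYP-D3(BJ)/def2-TZVP//B3LYP-D3(BJ)/def2-SVP in the gas phase, in electronic energy, between the separate, relaxed molecules of the two sides. The second returns a -32.8 kcal/mol reaction energy at PBE0-D3(BJ)/def2-TZVP//B3LYP-D3(BJ)/def2-SVP in the gas phase, in electronic energy, between the separate, relaxed molecules of the two sides. The third brings a -35.6 kcal/mol reaction energy at M06-2X/6-31G(d)//B3LYP-D3(BJ)/def2-SVP in the gas phase, in electronic energy, between the separate, relaxed molecules of the two sides. The fourth supplies a -34.9 kcal/mol reaction energy at ωB97X-D/def2-SVP//B3LYP-D3(BJ)/def2-SVP in the gas phase, in electronic energy, between the separate, relaxed molecules of the two sides.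

That leaves the distance of each single-point barrier from the value at the geometry's own level. Going from B3LYP-D3(BJ)/def2-SVP to B3LYP-D3(BJ)/def2-TZVP//B3LYP-D3(BJ)/def2-SVP, in electronic energy in the gas phase, raises the barrier, counted from the separated molecules, by 3.6 kcal/mol. For the second single point, going from B3LYP-D3(BJ)/def2-SVP to PBE0-D3(BJ)/def2-TZVP//B3LYP-D3(BJ)/def2-SVP, in electronic energy in the gas phase, moves the barrier, counted from the separated molecules, by 0.3 kcal/mol: the two values count as about the same. For the third, going from B3LYP-D3(BJ)/def2-SVP to M06-2X/6-31G(d)//B3LYP-D3(BJ)/def2-SVP, in electronic energy in the gas phase, raises the barrier, counted from the separated molecules, by 2.6 kcal/mol. For the fourth, going from B3LYP-D3(BJ)/def2-SVP to ωB97X-D/def2-SVP//B3LYP-D3(BJ)/def2-SVP, in electronic energy in the gas phase, raises the barrier, counted from the separated molecules, by 2.6 kcal/mol.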